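`C[Si:5](C)(C)[C:9](c1cccc(C#N)c1)=[O:2]>>C[Si:5](C)(C)[O:2][C:9]c1cccc(C#N)c1`

`CC(C)C[C:9](=[O:2])[Si:5](C)(C)C>>CC(C)C[C:9][O:2][Si:5](C)(C)C`

One class holds both reactions shown: taken from left to right as drawn, either one is a 1,2-shift of silicon from carbon to oxygen in an acylsilane.

The 3-cyanophenyl member and the isobutyl member share their reacting atoms: the silicon Si5 with its three methyl groups, the carbon C9 and the oxygen O2. On the left-hand side of each reaction stands the acylsilane, in which C9 carries Si5 and a double bond to O2. On the right-hand side the atoms run in a chain from Si5 through O2 to C9, and C9 is drawn with two bonds, one of them to O2. For both members alike, the right-hand side has the new bond Si5-O2, Si5-C9 is lost, and C9-O2 drops to a single bond. The one group that is changed stands on C9, an atom whose bonds change, on the left-hand side and on the right-hand side. In the 3-cyanophenyl member it is a benzene ring joined to C9 through a ring carbon, with the cyano group in the meta position to that carbon, away from the reacting atoms. In the isobutyl member it is a chain joined to C9 through a methylene carbon, and the next carbon along the chain carries two methyl groups.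

Reaction energies are ranked with their signs, the more negative being the lower, and not ranked at 1.0 kcal/mol or less apart; for both members the reaction energy is taken between the reactant and the product, each at its lowest located minimum, right-hand side less left-hand side; what is compared throughout is the reaction energy at B3LYP-D3(BJ)/def2-SVP in the gas phase; the same structures, optimised at B3LYP-D3(BJ)/def2-SVP, are used for both kinds of energy, and the harmonic frequencies come from that level; each free energy is that of ideal gases at 1 atm and 298.15 K.

In electronic energy, 28.0 kcal/mol is computed as the reaction energy of the 3-cyanophenyl member, 30.2 kcal/mol as that of the isobutyl member; the two differ by 2.2 kcal/mol, with the 3-cyanophenyl member the lower.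

The reaction energies in free energy are 26.9 kcal/mol (the 3-cyanophenyl member) and 29.1 kcal/mol (the isobutyl member): a difference of 2.2 kcal/mol, and the 3-cyanophenyl member lies lower.

The isobutyl member's reaction energy less the 3-cyanophenyl member's equals the energy of an exchange on paper, in which the isobutyl member's reaction runs forwards and the 3-cyanophenyl member's backwards.

From electronic energy to free energy, -1.1 kcal/mol is the shift of the 3-cyanophenyl member's reaction energy and -1.1 kcal/mol that of the isobutyl member's: the difference stays at +2.2 kcal/mol, the same to the tenth.

For this class the count runs over 98 pairs, which draw on 80 reactions: a pair's difference changes by a median of 0.4 kcal/mol, against 0.8 kcal/mol for a reaction energy alone, both as sizes; in eight pairs out of ten the change is 0.6 kcal/mol or less; 47 pairs can be ranked in electronic energy, and in free energy the ranking is unchanged in 41, reversed in none and lost, as too close, in 6; this pair is one of the pairs counted for the class.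

For a pair of the class that was not counted, the difference in electronic energy is kept as the estimate in free energy, with 0.6 kcal/mol either way covering eight cases out of ten; of the 47 ranked pairs the ranking survives in 41; single reaction energies are shifted at least twice as much, 0.8 kcal/mol against 0.4 kcal/mol in the median; the accuracy of the harmonic treatment is not what these counts test.

In this pair the difference is the same to the tenth at both settings, within the rule's 0.6 kcal/mol; and the 3-cyanophenyl member keeps the lower reaction energy from electronic energy to free energy.

How often such an estimate holds was counted on some computed cases of the class; for further cases it may hold less often.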